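Look at what sits on the reacting atoms in this step: `C[CH2:1]C.NO[CH:4]=[O:3]>>C[CH:1](C)[CH:4](ON)[OH:3]`. Steps of two public data sets, computed anew, with the same pattern of forming, breaking and order-changing bonds between the same elements make up its class.

Start with the alkane, `C[CH2:1]C`, which is propane. You can see that C1 is its central carbon: two methyl groups sit on it, and so do two hydrogens, one of which is H1. What surrounds C1, then? Carbon and hydrogen, and nothing else. Now turn to the partner, `NO[CH:4]=[O:3]`. Here C4 is a formyl carbon: it bears one hydrogen, a double bond to O3 and a single bond to a second oxygen, and that second oxygen carries an amino group. You therefore have two oxygens on C4, and a nitrogen one atom further out. Neither molecule carries a formal charge.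

Which bonds change? Follow H1 and you have most of the answer. C1-H1 breaks, and H1 goes to the carbonyl oxygen: H1-O3 forms. C1 is then free to bond to the formyl carbon, and C1-C4 forms. C4-O3 drops to a single bond. What do the reacting atoms look like at the saddle point? C1, H1, O3 and C4 form a ring of four atoms there.

And what is new in the product, `C[CH:1](C)[CH:4]([OH:3])ON`? C1 now bears C4 in place of H1, beside its two methyl groups and its remaining hydrogen. C4 now bears a hydroxy group, made of O3 and the former H1, and it keeps its hydrogen and its oxygen with the amino group.

Barriers from the separated molecules, in electronic energy, in the gas phase, on geometries optimised at B3LYP-D3(BJ)/def2-SVP. +1.3 kcal/mol: by so much this step's barrier moves from M06-2X/def2-TZVP, 76.8 kcal/mol, to ωB97M-V/def2-TZVP, 78.1 kcal/mol. Its class, 89 steps computed alike, has a median of +0.6 kcal/mol for that change, with eight of ten from -0.9 kcal/mol to +1.2 kcal/mol: this step lies over the upper end of that span. A next step of this class computed alike: its barrier at M06-2X/def2-TZVP plus the class's median, give or take 1.5 kcal/mol, is what to expect at ωB97M-V/def2-TZVP: it held in eight of ten or more of these steps. On this step itself 76.8 kcal/mol with the median added gives 77.4 kcal/mol, 0.7 kcal/mol from the 78.1 kcal/mol at ωB97M-V/def2-TZVP: within that allowance; the allowance is the longer of the span's two sides, so a step beyond the span's nearer end can still lie within the allowance; without the median added the miss is 1.3 kcal/mol; this step is itself among the 89 steps counted.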